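Here is the problem we put on the board: for the step `C[C:9](=O)[CH:8](O)[CH2:4][CH:3](C)C>>O[CH:8]=[CH2:4].C[C:9](=O)[CH:3](C)C`, how high is the barrier above the reactant, and what is the reaction energy? We want both in the following convention. The saddle point and the energies are the RGD1 data set's: electronic energies at B3LYP-D3/TZVP in the gas phase, each side as the set optimised it, each molecule on its own. The set assigned the saddle point to this reaction with a trained classifier and reports no path followed from it at a DFT level. Bond orders (Wiberg, IAO basis) and IAO charges are ours, at B3LYP-D3(BJ)/def2-SVP on the set's geometries.

We read the structures. In the reactant, the acetyl carbon C9 is bonded to C8, the carbon that carries the hydroxyl group; C8 is bonded to the methylene C4, and C4 to C3, the carbon with two methyl groups. In the products, C9 is bonded to C3, while C8 and C4 are left as the two carbons of an enol. So C3-C9 forms, C8-C9 breaks, C3-C4 breaks, and C8-C4 rises to a double bond. The acetyl group changes its partner from C8 to C3, and the two carbons between them are set loose as one molecule.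

What kind of transition state does that ask for? The four reacting atoms C9, C8, C4 and C3 form a ring of four atoms there.

How far apart are the atoms in that ring? The optimised saddle point has lengths of 2.06 Å for C3-C9 and 1.77 Å for C8-C9 and 2.36 Å for C3-C4 at the transition state.

Which of the two breaking bonds has come further? On that point, C3-C4 is further along than C8-C9 at the transition state. And against the new bond? Here, at the transition state, C3-C4 is further along than C3-C9.

Where does the saddle point stand between the two sides? In the bond orders, on average the three forming and breaking bonds stand at 54% of their change in bond order at the transition state, and the saddle point is central.

How high is the climb, with two carbon-carbon bonds given up in one ring of four? The calculation finds a 92.6 kcal/mol barrier above the reactant.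

And what is the reaction energy? The computed result is a reaction energy of 22.7 kcal/mol.

And the way back? For it there is a reverse barrier above the separate products that comes to 69.9 kcal/mol.

In short: a barrier of 92.6 kcal/mol above the reactant at B3LYP-D3/TZVP; a reaction energy of 22.7 kcal/mol at B3LYP-D3/TZVP.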